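In `O[C@H:4]([C:8]#[CH:7])[CH:6]=[O:5]>>O[c:4]1[cH:8][cH:7][o:5][cH:6]1`, C4 carries a hydroxy group, the hydrogen H4, an ethynyl group joined through C8 and a formyl group made up of C6 and O5. The terminal carbon C7 bears one hydrogen, and C6 bears another. On the product side a five-membered ring runs through C4, C8, C7, O5 and C6, with the hydroxy group on C4 and the former H4 on C8. Comparing the two sides, the C4-H4 bond breaks, the C8-H4 bond forms and the O5-C7 bond forms; C4-C6 gains double-bond character, C7-C8 drops from a triple to a double bond, and C6-O5 drops to a single bond. At the saddle point the reacting atoms form a ring of six atoms. That saddle point and the minima on both sides were optimised at B3LYP-D3(BJ)/def2-SVP in the gas phase; each further level below is a single point on those structures.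

How high is the barrier at the level of the geometry? What does the reaction energy come to? How far do these numbers differ at the other levels? What follows is electronic energy at B3LYP-D3(BJ)/def2-SVP in the gas phase wherever nothing else is named, with each barrier counted from the minimum at the reactant end of the path. The calculation gives a barrier in electronic energy above the minimum at the reactant end of the path at B3LYP-D3(BJ)/def2-SVP in the gas phase that comes to 47.0 kcal/mol. The step from end to end comes with a -42.1 kcal/mol reaction energy in electronic energy between the minima at the two ends of the path at B3LYP-D3(BJ)/def2-SVP in the gas phase.

The single points start with the level that keeps the basis set and leaves out the dispersion term. Here the step has a barrier in electronic energy above the minimum at the reactant end of the path at B3LYP/def2-SVP//B3LYP-D3(BJ)/def2-SVP in the gas phase that comes to 47.5 kcal/mol. Beside it stands a -41.7 kcal/mol reaction energy in electronic energy between the minima at the two ends of the path at B3LYP/def2-SVP//B3LYP-D3(BJ)/def2-SVP in the gas phase. At B3LYP-D3(BJ)/def2-SVP, in electronic energy, the D3(BJ) dispersion term moves the barrier, counted from the minimum at the reactant end of the path, by 0.5 kcal/mol, which counts as about the same.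

Two further single points change both functional and basis set. The first of these yields a barrier in electronic energy above the minimum at the reactant end of the path at M06-2X/def2-TZVP//B3LYP-D3(BJ)/def2-SVP in the gas phase that comes to 49.6 kcal/mol. With it comes a -38.2 kcal/mol reaction energy in electronic energy between the minima at the two ends of the path at M06-2X/def2-TZVP//B3LYP-D3(BJ)/def2-SVP in the gas phase. In electronic energy in the gas phase, the change from B3LYP-D3(BJ)/def2-SVP to M06-2X/def2-TZVP//B3LYP-D3(BJ)/def2-SVP raises the barrier, counted from the minimum at the reactant end of the path, by 2.7 kcal/mol. The second yields a barrier in electronic energy above the minimum at the reactant end of the path at ωB97M-V/def2-TZVP//B3LYP-D3(BJ)/def2-SVP in the gas phase that comes to 48.4 kcal/mol. With it comes a -37.8 kcal/mol reaction energy in electronic energy between the minima at the two ends of the path at ωB97M-V/def2-TZVP//B3LYP-D3(BJ)/def2-SVP in the gas phase. In electronic energy in the gas phase, the change from B3LYP-D3(BJ)/def2-SVP to ωB97M-V/def2-TZVP//B3LYP-D3(BJ)/def2-SVP raises the barrier, counted from the minimum at the reactant end of the path, by 1.5 kcal/mol.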